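We start with what the forecaster has on the board: the two structures, the bonds that change, the level, the medium and the question, and no number of the calculation, no energy, no length, no charge. We write the step out as it appears there: `FC(F)(F)c1cccc([C:8]([CH:1]=[C:6]=[O:10])=[O:5])c1.C[C:9]#[C:4]C>>C[c:9]1[o:5][c:8](-c2cccc(C(F)(F)F)c2)[cH:1][c:6](=[O:10])[c:4]1C`. The step drawn here, read from left to right, is a [4+2] cycloaddition of an alpha-oxoketene with an alkyne to a 4H-pyran-4-one. Partner A is `[O:10]=[C:6]=[CH:1][C:8](=[O:5])c1cccc(C(F)(F)F)c1`, which bears C1, O5, C6, C8 and O10, and partner B is `C[C:9]#[C:4]C`, which bears C4 and C9.

Let us read the drawing slowly. C8 carries the aryl ring with its trifluoromethyl group, the carbonyl oxygen O5 and C1, and C1 links C8 to the ketene carbon C6, which bears O10. C4 and C9 are the two alkyne carbons, each with a methyl group. Two bonds form, O5-C9 and C6-C4, and the new ring holds O5, C8, C1, C6, C4 and C9, with O10 as the carbonyl oxygen outside it.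

What should such a pair do? The forecaster reasoned that C6 should be the most electrophilic site of partner A. It expected C6-C4 to have come a good way at the transition state because C6 would meet a nucleophilic alkyne carbon. The forecaster thought the carbonyl oxygen a weak nucleophile toward an alkyne carbon, so it expected O5-C9 to stay long there. For the height of the climb, the forecaster reasoned that the triple bond must bend. It also expected partner A to pay for the loss of its cumulene stabilisation. It guessed a figure for that barrier and a length for each forming bond. The forecaster judged the step strongly exothermic and pictured C6-C4 incomplete and O5-C9 barely started at the transition state, so it concluded that this transition state would be early.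

Now to the calculation. What follows is electronic energy at ωB97M-V/def2-TZVP on geometries from B3LYP-D3(BJ)/def2-SVP in the gas phase wherever nothing else is named, with each barrier counted from the separated molecules. How high is the climb? The barrier in electronic energy above the separated molecules in the gas phase, always with the saddle point and the minima on both sides as optimised at B3LYP-D3(BJ)/def2-SVP, comes to 13.0 kcal/mol at B3LYP-D3(BJ)/def2-SVP, 18.0 kcal/mol at B3LYP/6-31G(d), 11.2 kcal/mol at B3LYP-D3(BJ)/6-31G(d), 21.4 kcal/mol at M06-2X/def2-TZVP and 20.4 kcal/mol at ωB97M-V/def2-TZVP. The blind forecast of 19.0 kcal/mol for the barrier in electronic energy above the separated molecules at ωB97M-V/def2-TZVP//B3LYP-D3(BJ)/def2-SVP in the gas phase lies 1.4 kcal/mol under the calculated value and counts as a hit. The step as a whole comes to a reaction energy in electronic energy between the separate, relaxed molecules of the two sides at ωB97M-V/def2-TZVP//B3LYP-D3(BJ)/def2-SVP in the gas phase that comes to -55.1 kcal/mol.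

What does a continuum around the molecules do to the climb? Going from the gas phase to the SMD (solvation model based on density) continuum model of acetonitrile at B3LYP-D3(BJ)/def2-SVP, in electronic energy, raises the barrier, counted from the separated molecules, by 1.9 kcal/mol. Going from the gas phase to the SMD (solvation model based on density) continuum model of toluene at B3LYP-D3(BJ)/def2-SVP, in electronic energy, raises the barrier, counted from the separated molecules, by 1.2 kcal/mol.

What do the partners pay at the saddle point? The electronic distortion energy of partner A at B3LYP-D3(BJ)/def2-SVP in the gas phase, 25.1 kcal/mol, is larger than that of partner B, 12.6 kcal/mol. Set against those two costs is an electronic interaction energy of -24.8 kcal/mol between the two distorted partners at the transition state at B3LYP-D3(BJ)/def2-SVP in the gas phase.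

Now the geometry of that saddle point. Take the new carbon-oxygen bond: the optimised structure has an O5-C9 distance of 2.40 Å at the transition state. The forecast of 2.65 Å for O5-C9 is 0.25 Å longer than the calculated value. The new carbon-carbon bond comes with a C6-C4 distance of 1.87 Å. The forecast of 2.12 Å for C6-C4 is 0.25 Å longer than the calculated value. For scale, the finished ring has an O5-C9 distance of 1.37 Å at the product end of the path and a C6-C4 distance of 1.48 Å.

To say how far each bond has come we need a common measure, and charges are IAO charges and bond orders are Wiberg bond orders in the IAO basis, at B3LYP-D3(BJ)/def2-SVP. How much charge crosses between the partners? Partner A has taken up 0.32 e of charge at the transition state, and partner B has given up 0.32 e of charge at the transition state. Let us look at the two alkyne carbons in turn. At C9 we set -0.06 e on C9 at the reactant end of the path beside 0.15 e on C9 at the transition state. At C4 we set -0.07 e on C4 at the reactant end of the path beside -0.06 e on C4 at the transition state.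

Back to the bonds on the board. The forming bonds carry an O5-C9 bond order of 0.10 and a C6-C4 bond order of 0.47. Around them we read a C8-C1 bond order of 1.22, an O5-C8 bond order of 1.59 and a C1-C6 bond order of 1.40. The alkyne carbons keep a C9-C4 bond order of 2.30, and the ketene oxygen holds an O10-C6 bond order of 1.83. As for progress along the path, O5-C9 has made 10% of its change in bond order, and C6-C4 has made 45% of its change in bond order. The two forming bonds have made 27% of their change in bond order on average. The saddle point also has a synchronicity of 0.35 at the transition state. Along the path C6-C4 changes before O5-C9. The path has a single stage. The blind forecast that the transition state would be early holds: the transition state is early.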